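`O=[N+]([O-])c1cccc([C@:2]2(C(F)(F)F)[CH2:4][C:6](=O)[O:3]2)c1`

A: The bonds at stake are C4-C6 and C2-O3, in `O=[N+]([O-])c1cccc([C@:2]2(C(F)(F)F)[CH2:4][C:6](=O)[O:3]2)c1>>O=[C:6]=[O:3].O=[N+]([O-])c1cccc([C:2](C(F)(F)F)=[CH2:4])c1`. Both break.

B: What holds the reactant together before that?

A: It is a ring of four atoms. C2 carries the trifluoromethyl group and a nitrophenyl ring and is bonded to the ring oxygen O3. C4 is a methylene group between C2 and the carbonyl carbon C6.

B: And what becomes of the bonds that stay?

A: C4-C2 rises to a double bond, and O3-C6 rises to a double bond. As drawn, from left to right, this step is a loss of carbon dioxide from a beta-lactone ([2+2] cycloreversion to an alkene).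

B: How high is the saddle point between the two ends? And which number do we mean when we say "the barrier"?

A: Let us settle the terms of the count. Barriers are counted from the reactant at its lowest located minimum; unless something else is named they are given in electronic energy, in the gas phase, at ωB97M-V/def2-TZVP//B3LYP-D3(BJ)/def2-SVP. On those terms, the step has a 47.6 kcal/mol barrier in electronic energy above the reactant at its lowest located minimum at ωB97M-V/def2-TZVP//B3LYP-D3(BJ)/def2-SVP in the gas phase.

B: That is the plain electronic figure. What is the next term to bring in?

A: Zero-point energy is the vibrational energy that a molecule keeps even in its lowest state. With it, the step shows a 45.3 kcal/mol barrier in electronic energy with zero-point energy above the reactant at its lowest located minimum at ωB97M-V/def2-TZVP//B3LYP-D3(BJ)/def2-SVP in the gas phase.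

B: And enthalpy?

A: Here the calculation places a 45.6 kcal/mol barrier in enthalpy above the reactant at its lowest located minimum at ωB97M-V/def2-TZVP//B3LYP-D3(BJ)/def2-SVP in the gas phase.

B: What does that term do at the level that supplied the geometry?

A: Going from electronic energy to enthalpy at B3LYP-D3(BJ)/def2-SVP in the gas phase lowers the barrier, counted from the reactant at its lowest located minimum, by 2.0 kcal/mol.

B: Now free energy, with every mode treated as harmonic.

A: That treatment yields a 44.9 kcal/mol barrier in free energy (harmonic, 1 atm) above the reactant at its lowest located minimum at ωB97M-V/def2-TZVP//B3LYP-D3(BJ)/def2-SVP in the gas phase. The standard state is a separate choice. With the other one, the step has a 44.9 kcal/mol barrier in free energy (harmonic, 1 M) above the reactant at its lowest located minimum at ωB97M-V/def2-TZVP//B3LYP-D3(BJ)/def2-SVP in the gas phase.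

B: What about the treatment of the low modes?

A: Handled after Grimme, they give a 44.9 kcal/mol barrier in free energy (low modes after Grimme, 1 atm) above the reactant at its lowest located minimum at ωB97M-V/def2-TZVP//B3LYP-D3(BJ)/def2-SVP in the gas phase. Changing the standard state as well brings us to a 44.9 kcal/mol barrier in free energy (low modes after Grimme, 1 M) above the reactant at its lowest located minimum at ωB97M-V/def2-TZVP//B3LYP-D3(BJ)/def2-SVP in the gas phase.

B: That covers the kinds of energy. Every one of those counts begins at the reactant's lowest minimum. Is there a second place to begin?

A: Yes, the minimum at the reactant end of the path. Counted from there, the step has a 47.0 kcal/mol barrier in electronic energy above the minimum at the reactant end of the path at ωB97M-V/def2-TZVP//B3LYP-D3(BJ)/def2-SVP in the gas phase.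

B: Where does the step lead, with `O=C=O` and `C=C(c1cccc([N+](=O)[O-])c1)C(F)(F)F` as its products?

A: The step has a reaction energy in electronic energy between the minima at the two ends of the path at ωB97M-V/def2-TZVP//B3LYP-D3(BJ)/def2-SVP in the gas phase that comes to -12.7 kcal/mol. The calculation also finds a reaction energy in electronic energy between the minima at the two ends of the path at B3LYP-D3(BJ)/def2-SVP in the gas phase that comes to -15.4 kcal/mol.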